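`O=[S@:5]1[CH2:4][CH:6]=[CH:1][C@@H:7](c2ccccc2F)[O:2]1`

Which bonds among the labelled atoms C4, C6, C1, C7, O2 and S5 have to be made, and which broken, in `O=[S@:5]1[CH2:4][CH:6]=[CH:1][C@@H:7](c2ccccc2F)[O:2]1>>O=[S:5]=[O:2].Fc1ccccc1/[CH:7]=[CH:1]/[CH:6]=[CH2:4]`?

The step drawn here, read from left to right, is a retro-hetero-Diels-Alder loss of sulfur dioxide from a sultine to a diene.

What is the starting molecule? It holds a six-membered ring of S5, C4, C6, C1, C7 and O2. S5 carries a further oxygen by a double bond, and S5 and C7 are both drawn with a defined configuration. C4 is a methylene group, C6 and C1 share the ring's double bond, and C7 bears one hydrogen and an ortho-fluorophenyl group.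

What stands on the product side? There are two molecules: sulfur dioxide, which holds S5, O2 and the further oxygen, and an open chain of the four carbons C4, C6, C1 and C7.

Which bonds are gone? C4-S5 breaks and C7-O2 breaks, and the ring is open.

Which bonds are new? No two atoms that were unbonded in the ring become bonded. C4-C6 rises to a double bond, C1-C7 rises to a double bond, O2-S5 rises to a double bond, and C6-C1 drops to a single bond.

What sits at the ends of the chain? C4 is a terminal methylene group. C7 keeps its ortho-fluorophenyl group, which is drawn trans to C6 across C1-C7.

Reaction energies are differences between the separate, relaxed molecules of the two sides; the geometries come from B3LYP-D3(BJ)/def2-SVP and stay the same at both levels; the comparison is of electronic energies in the gas phase.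

The reaction energy of this step is 6.4 kcal/mol at M06-2X/def2-TZVP, 5.5 kcal/mol at ωB97M-V/def2-TZVP, a shift of -0.9 kcal/mol.

Within the class, over 326 counted steps, the same change of level shifts the reaction energy by -2.0 kcal/mol in the median, by -2.5 kcal/mol to -1.1 kcal/mol in eight of ten; this step is among those counted and lies over that span.

On a further step of the class, take 2.0 kcal/mol off its reaction energy at M06-2X/def2-TZVP to estimate the one at ωB97M-V/def2-TZVP, with a margin of 0.9 kcal/mol, that span's farthest reach from its median; the margin tells how well the one level can stand in for the other in this class, not how accurate either is.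

Applied to this step, the rule turns 6.4 kcal/mol into 4.4 kcal/mol (less 2.0 kcal/mol), against 5.5 kcal/mol at ωB97M-V/def2-TZVP; 1.1 kcal/mol apart, outside the margin.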